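`CCOC(=O)/[CH:4]=[CH:1]/[O:8][CH2:9][C:2]#[CH:7]>>CCOC(=O)[C@H:4]([CH:7]=[C:2]=[CH2:9])[CH:1]=[O:8]`

`c1cc(/[CH:4]=[CH:1]/[O:8][CH2:9][C:2]#[CH:7])ccn1>>c1cc([C@@H:4]([CH:7]=[C:2]=[CH2:9])[CH:1]=[O:8])ccn1`

The pair shown is made of two reactions of a single class: from left to right as drawn, a propargyl Claisen-type [3,3]-sigmatropic rearrangement to an allene each time.

The single change between the two reactions is the group on C4: an ethoxycarbonyl group in the ethoxycarbonyl member, a 4-pyridyl group in the 4-pyridyl member. The ethoxycarbonyl group is attached through its carbonyl carbon, the 4-pyridyl group through the ring carbon opposite the ring nitrogen. On the left-hand side of each member stands one open-chain molecule, an ether: O8 links the alkene carbon C1, whose double-bond partner is C4, to the methylene carbon C9, and C9 carries the alkyne unit of C2 and the terminal carbon C7. On the right-hand side stands one open-chain isomer of that molecule: C4 is a saturated carbon bearing the varied group, the aldehyde unit of C1 and O8, and the allene chain of C7, C2 and the terminal methylene carbon C9. In both members the right-hand side has a C4-C7 bond that the left-hand side lacks, and the O8-C9 bond of the left-hand side is gone. C4-C1 drops to a single bond, C1-O8 rises to a double bond, and C9-C2 rises to a double bond; C2-C7, triple on the left-hand side, is double on the right-hand side. On both sides the varied group stands directly on C4, itself one of the atoms whose bonds change.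

Which member has the lower, that is the more negative, reaction energy is said only for differences above 1.0 kcal/mol; both reaction energies are defined alike: the difference between the reactant and the product, each at its lowest located minimum, with the left-hand side subtracted; neither the level nor the medium changes: each number is a reaction energy at B3LYP-D3(BJ)/def2-SVP in the gas phase; the same structures, optimised at B3LYP-D3(BJ)/def2-SVP, are used for both kinds of energy, and the harmonic frequencies come from that level; each free energy is that of ideal gases at 1 atm and 298.15 K. In electronic energy the ethoxycarbonyl member shows a reaction energy of -15.9 kcal/mol, the 4-pyridyl member one of -19.1 kcal/mol; the difference comes to 3.2 kcal/mol, and the lower value belongs to the 4-pyridyl member. The ethoxycarbonyl member has a reaction energy of -18.2 kcal/mol in free energy, the 4-pyridyl member one of -20.8 kcal/mol: the 4-pyridyl member is lower in reaction energy by 2.6 kcal/mol. The difference, the 4-pyridyl member's reaction energy less the ethoxycarbonyl member's, is itself a reaction energy: that of a formal exchange, the 4-pyridyl member's reaction run forwards and the ethoxycarbonyl member's run backwards. Between electronic energy and free energy the shifts in reaction energy are -2.3 kcal/mol for the ethoxycarbonyl member, -1.7 kcal/mol for the 4-pyridyl member; the difference reads -3.2 kcal/mol in electronic energy and -2.6 kcal/mol in free energy and so changes by 0.6 kcal/mol. The count for this class covers 79 pairs built from 54 reactions: the median sizes are 1.2 kcal/mol for the shift of a reaction energy and 0.9 kcal/mol for the change of a difference; in eight pairs out of ten the change stays at 1.5 kcal/mol or less; a lower member can be named in electronic energy in 69 pairs: in free energy the same member is lower in 67, the other in none, and the call is too close in 2; this pair was itself counted. If the pair is a new one of this class, no correction is applied: the difference in electronic energy is taken over in free energy, and eight times out of ten that misses by 1.5 kcal/mol or less; the ranking is kept in 67 of 69 ranked pairs; one reaction energy alone shifts by 1.2 kcal/mol in the median, more than the 0.9 kcal/mol of a difference but short of double; the counts compare one setting with the other and give no verdict on the harmonic treatment. This pair: a change of 0.6 kcal/mol in the difference, within the 1.5 kcal/mol that covers eight pairs in ten; and the 4-pyridyl member keeps the lower reaction energy from electronic energy to free energy.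

How often such an estimate holds was counted on some computed cases of the class; for further cases it may hold less often.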